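Reading `C[C@@:6]1(c2ccc(F)cc2)[CH2:4][C:8](=O)[O:2]1>>C[C:6](c1ccc(F)cc1)=[CH2:4].O=[C:8]=[O:2]`, the bonds to break are C4-C8 and C6-O2, and C4-C6 and O2-C8 each rise to a double bond. The step drawn here, read from left to right, is a loss of carbon dioxide from a beta-lactone ([2+2] cycloreversion to an alkene).

The reactant, `C[C@@]1(c2ccc(F)cc2)CC(=O)O1`, is a lactone with a four-membered ring, and with its labels it reads `C[C@@:6]1(c2ccc(F)cc2)[CH2:4][C:8](=O)[O:2]1`. Going round the ring: C6 is bonded to C4, C4 to C8, C8 to O2, and O2 back to C6. C6 is the quaternary ring carbon. Beyond its two ring bonds it carries a methyl group and a benzene ring with fluorine para to the point of attachment, and it is a stereocentre as drawn. C4 is a plain methylene, with two hydrogens, between C6 and C8. C8 is the carbonyl carbon of the lactone, bonded to C4, to the ring oxygen O2 and to the unlabelled carbonyl oxygen. O2 is the ring oxygen, with single bonds to C6 and C8. The methyl group, the fluorinated benzene ring, the carbonyl oxygen and the two hydrogens on C4 all stay on the atoms that hold them in the reactant.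

The ring opens into two molecules. `[CH2:4]=[C:6](C)c1ccc(F)cc1` is the alkene, with the new double bond C4-C6: C4 is now a terminal methylene, and C6 bears the methyl group and the fluorophenyl group. `O=[C:8]=[O:2]` is carbon dioxide, in which C8 bears O2 and the former carbonyl oxygen, each by a double bond.

Electronic energies in the gas phase, barriers from the reactant at its lowest located minimum; both levels on geometries from B3LYP-D3(BJ)/def2-SVP. The barrier of this step: 30.0 kcal/mol at B3LYP-D3(BJ)/def2-SVP; 36.6 kcal/mol at ωB97M-V/def2-TZVP; the move, +6.6 kcal/mol. In its class, 166 steps computed alike, the same change comes to +6.4 kcal/mol in the median and to between +4.3 kcal/mol and +8.0 kcal/mol in eight of ten: this step lies inside that span. A next step of this class computed alike: its barrier at B3LYP-D3(BJ)/def2-SVP plus the class's median, give or take 2.1 kcal/mol, is what to expect at ωB97M-V/def2-TZVP: it held in eight of ten or more of these steps. Held against this step: the sum, 36.4 kcal/mol, lies 0.2 kcal/mol from the barrier at ωB97M-V/def2-TZVP, 36.6 kcal/mol: inside the allowance.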